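`C[C:5]([CH:4]=[CH2:9])=[CH2:1].C[CH:8]=[S:6]>>C[C:5]1=[CH:4][CH2:9][C@@H:8](C)[S:6][CH2:1]1`

`C[C:5]([CH:4]=[CH2:9])=[CH2:1].c1ccc([CH:8]=[S:6])cc1>>C[C:5]1=[CH:4][CH2:9][C@H:8](c2ccccc2)[S:6][CH2:1]1`

As drawn, from left to right, either reaction is a hetero-Diels-Alder reaction of a diene with a thiocarbonyl compound.

One group on C8 separates the two drawings: a methyl group in the methyl member, a phenyl group in the phenyl member. The diene is the same in both: isoprene, a four-carbon chain running C1, C5, C4, C9, with double bonds at C5-C1 and C9-C4. It carries a methyl group of its own on C5, and that group stays put in both members. The partner is thioacetaldehyde in the methyl member and thiobenzaldehyde in the phenyl member; each has a double bond at C8-S6 and one hydrogen on C8. Two bonds form, C9-C8 and C1-S6, and no bond breaks outright. C5-C1, C9-C4 and C8-S6 each drop to a single bond, and C4-C5 rises to a double bond. The changed group sits directly on C8, a reacting atom that takes on the new bond to C9. Each product is a six-membered ring of C5, C4, C9, C8, S6 and C1, with one sulfur atom in the ring, a double bond at C4-C5 and the diene's methyl group still on C5. C8 in the ring bears the methyl group in the methyl member and the phenyl group in the phenyl member.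

At 1.0 kcal/mol or less a gap counts as too close to call; one set of geometries, from B3LYP-D3(BJ)/def2-SVP, serves both levels; for either member a barrier is the height above the separated molecules; every barrier below is an electronic energy in the gas phase. At M06-2X/def2-TZVP the barrier is 10.6 kcal/mol for the methyl member and 9.6 kcal/mol for the phenyl member; the gap, 1.0 kcal/mol, is too close to call. The methyl member comes to a barrier of 11.6 kcal/mol at ωB97M-V/def2-TZVP, the phenyl member to one of 10.2 kcal/mol; the phenyl member's is the lower by 1.4 kcal/mol. Set against M06-2X/def2-TZVP, ωB97M-V/def2-TZVP moves the methyl member's barrier by +1.0 kcal/mol and the phenyl member's by +0.6 kcal/mol; the gap between the two, counted as the phenyl member's barrier less the methyl member's, changes from -1.0 kcal/mol to -1.4 kcal/mol, by 0.4 kcal/mol. Taking the counted pairs of the class together, 99 pairs of 135 reactions, a single barrier moves by a median of 0.7 kcal/mol, the gap of a pair by a median of 0.2 kcal/mol, signs left aside; eight of ten gaps stay within 0.3 kcal/mol; of the 68 pairs whose gap is called at M06-2X/def2-TZVP, the order at ωB97M-V/def2-TZVP is the same in 63, the reverse in none and too close to call in 5; the class's count takes in this pair too. Where a further pair of the class comes in, what the gap is at M06-2X/def2-TZVP serves as the estimate at ωB97M-V/def2-TZVP, and eight of ten stay within 0.3 kcal/mol of that; a barrier by itself moves by 0.7 kcal/mol in the median, at least twice as far as a gap (0.2 kcal/mol); what is counted is what the change of level does to a pair's gap, not the error of either level. This pair's own move of the gap, 0.4 kcal/mol, lies beyond the 0.3 kcal/mol that covers eight cases of ten; at M06-2X/def2-TZVP the two are too close to call; at ωB97M-V/def2-TZVP the phenyl member has the lower barrier.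

How often such an estimate holds was counted on some computed cases of the class; for further cases it may hold less often.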